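`O/[CH:9]=[CH:5]\[N:2]=[CH:4]\O`

Four bonds have to be dealt with, C4-C5, C9-N2, C9-C5 and C4-N2, in `O/[CH:9]=[CH:5]\[N:2]=[CH:4]\O>>O[CH:9]1[N:2]2[CH:5]1[CH:4]2O`. A class here gathers steps in which the same bonds change; in this step a carbon-carbon bond forms, a carbon-nitrogen bond forms, a carbon-carbon double bond becomes a single bond and a carbon-nitrogen double bond becomes a single bond; its fellow members are steps that start from one molecule, from a public data set, recomputed here. In the steps of one class the same bonds change and the same ones share an atom; the members have at most 9 non-hydrogen atoms. The reactant is one open chain of four atoms, C9, C5, N2 and C4, with no ring anywhere in it and an oxygen on each end. C9 carries a hydroxy group and one hydrogen and is double-bonded to C5. C5 carries one hydrogen and has a single bond to N2. N2 has no hydrogen and is double-bonded to C4, and C4 carries the other hydroxy group and one hydrogen. Each end of the chain has to reach the inner atom that is not its neighbour. C4-C5 forms at one end of the chain, and C9-N2 forms at the other. C9-C5 drops to a single bond, and C4-N2 drops to a single bond. The product has two three-membered rings, one of C9, N2 and C5 and the other of C4, N2 and C5, and the link between N2 and C5 belongs to both. N2 now bears three carbons, C5 bears two carbons, N2 and a hydrogen, and C9 and C4 are each a ring carbon with a hydroxy group. Gas phase, electronic energies, barriers from the minimum at the reactant end of the path; the geometries come from B3LYP-D3(BJ)/def2-SVP. This step's barrier reads 76.0 kcal/mol at B3LYP-D3(BJ)/def2-SVP and 71.6 kcal/mol at ωB97M-V/def2-TZVP, a move by -4.4 kcal/mol. Over 91 steps of the class, computed alike, that change has a median of -2.8 kcal/mol; its middle eight tenths run from -6.6 kcal/mol to +1.3 kcal/mol: this step lies inside that span. Here the allowance outweighs the class's median move, -2.8 kcal/mol; take the barrier at B3LYP-D3(BJ)/def2-SVP of a next step computed alike and add the median of its class; the barrier at ωB97M-V/def2-TZVP should lie within 4.1 kcal/mol of that: in the class itself that held for eight of ten or more of the steps. With nothing added this step's barriers at B3LYP-D3(BJ)/def2-SVP and at ωB97M-V/def2-TZVP lie 4.4 kcal/mol apart; once the median is added the distance is 1.6 kcal/mol (the sum: 73.2 kcal/mol): within the allowance. This step belongs to the 91 steps counted.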